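A: The forecaster could see the structures, the bonds that change, the level and the medium. It could see no number of the calculation. The step as drawn runs `CO[C@@:1]([O-:9])([C:4](C)=[O:2])[C:8](F)(F)F>>CO[C:1](=[O:9])[C@@:4](C)([O-:2])[C:8](F)(F)F`.

B: What stands on C1 on the left side?

A: C1 bears a methoxy group, the negatively charged oxygen O9, the trifluoromethyl carbon C8 and the acetyl carbon C4. That acetyl carbon has a double bond to O2 and carries a methyl group. On the right side, C8 is bonded to C4, O2 carries the negative charge, and C1 is an ester carbon with a double bond to O9. C8-C4 forms and C1-C8 breaks.

B: And the name of the step?

A: As drawn, from left to right, this step is a 1,2-shift of a carbon group in the alkoxide adduct of an aliphatic 1,2-diketone, the migration step of the benzilic ester rearrangement.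

B: How would the forecaster reason from those structures?

A: The forecaster reasoned that O9 would push electrons into C1-C8. It expected the trifluoromethyl group to move with its bonding pair while O2 took up the electrons. The forecaster argued that the new ester carbonyl at C1 would give a strong driving force.

B: What would that mean for the barrier?

A: It reasoned that a clearly downhill anionic shift would keep the barrier down.

B: What should the transition state look like?

A: The forecaster pictured C8 bridging C1 and C4 nearly symmetrically. Both partial bonds should be long and of comparable length. The forecaster reasoned that the driving force would pull the saddle toward the reactant, so C1-C8 should be slightly shorter than C8-C4. It judged that difference small, and the transition state should count as central.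

B: Now the calculation. What happens to the breaking bond?

A: The optimised structures have C1-C8 at 1.58 Å at the reactant end of the path and C1-C8 at 2.31 Å at the transition state. The forecast of 1.95 Å for C1-C8 was 0.36 Å too short.

B: And the forming bond?

A: The path holds C8-C4 at 1.57 Å at the product end of the path and C8-C4 at 2.56 Å at the transition state. The forecast of 2.05 Å for C8-C4 was 0.51 Å too short.

B: How far has each bond come at that point?

A: The bond orders are of Wiberg's kind, in the IAO basis and the charges are IAO charges, at B3LYP-D3(BJ)/ma-def2-SVP (with p functions on hydrogen). The calculation finds a C8-C4 bond order of 0.11 at the transition state and a C1-C8 bond order of 0.24. C8-C4 has made 12% of its change in bond order, and C1-C8 has made 72% of its change in bond order. The two forming and breaking bonds have made 42% of their change in bond order on average, with a synchronicity of 0.28 at the transition state. The blind forecast that the transition state would be central holds: the transition state is central.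

B: Which of the two bonds has gone further?

A: C1-C8 is further along than C8-C4 at the transition state.

B: What about the two carbon-oxygen bonds and the charge on the migrating carbon?

A: The same structure has an O9-C1 bond order of 1.55 at the transition state and a C4-O2 bond order of 1.72. The charges are C8 with a charge of 0.74 e at the reactant end of the path and C8 with a charge of 0.44 e at the transition state.

B: Then the energies. Where do the two ends of the path stand?

A: Unless something else is named, an energy here is an electronic energy at ωB97M-V/def2-TZVP on geometries from B3LYP-D3(BJ)/ma-def2-SVP (with p functions on hydrogen) in a conductor-like polarizable continuum model of water, and a barrier is counted from the minimum at the reactant end of the path; the geometries were optimised in that medium too. The step comes out with a reaction energy of -4.5 kcal/mol in electronic energy between the minima at the two ends of the path at ωB97M-V/def2-TZVP//B3LYP-D3(BJ)/ma-def2-SVP (with p functions on hydrogen) in a conductor-like polarizable continuum model of water.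

B: What does the continuum do to the climb?

A: Going from the gas phase to a conductor-like polarizable continuum model of water at B3LYP-D3(BJ)/ma-def2-SVP (with p functions on hydrogen), both on the geometries optimised in a conductor-like polarizable continuum model of water, in electronic energy, raises the barrier, counted from the reactant at its lowest located minimum, by 3.0 kcal/mol.

B: And how high is the barrier at each functional?

A: With the saddle point and the minima on both sides kept as optimised at B3LYP-D3(BJ)/ma-def2-SVP (with p functions on hydrogen), the barrier in electronic energy above the minimum at the reactant end of the path in a conductor-like polarizable continuum model of water comes to 17.4 kcal/mol at B3LYP-D3(BJ)/ma-def2-SVP (with p functions on hydrogen), 15.3 kcal/mol at B3LYP-D3(BJ)/def2-TZVP, 21.7 kcal/mol at M06-2X/def2-TZVP, 19.7 kcal/mol at PBE0-D3(BJ)/def2-TZVP and 20.8 kcal/mol at ωB97M-V/def2-TZVP. The blind forecast of 16.0 kcal/mol for the barrier in electronic energy above the minimum at the reactant end of the path at ωB97M-V/def2-TZVP//B3LYP-D3(BJ)/ma-def2-SVP (with p functions on hydrogen) in a conductor-like polarizable continuum model of water was 4.8 kcal/mol too low.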